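What sits on the reacting atoms? The step as drawn is `C[C:8]#[C:1]C.CCO[BH:5]OCC>>CCO[B:5](OCC)/[C:8](C)=[CH:1]/C`. C8 and C1 are the two carbons of the triple bond, and each bears one methyl group. B5 bears two ethoxy groups and H5.

The step drawn here, read from left to right, is a hydroboration of an alkyne by a free monomeric borane, boron and hydrogen adding to one side over four centres.

The drawing asks for these changes: C8-B5 forms, C1-H5 forms and B5-H5 breaks.

How hard should that be, judged from the structures alone? The forecaster reasoned that oxygen lone pairs would feed the empty orbital on boron. The forecaster argued that this would make the boron a weaker Lewis acid. The alkyne pi bond was expected to donate into that same orbital at the transition state. The barrier should therefore stand above that of an unsubstituted borane. As for the overall energy, the forecaster judged that turning a triple bond into a double bond should be downhill. It expected oxygen donation to stabilise the starting borane and the product similarly, so that the exothermicity would shrink only mildly.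

Before any height can be quoted, the convention has to be fixed: barriers are counted from the separated molecules; unless something else is named they are given in electronic energy, in the gas phase, at ωB97M-V/def2-TZVP//B3LYP-D3(BJ)/def2-SVP. The calculation places the saddle point at a 33.3 kcal/mol barrier in electronic energy above the separated molecules at ωB97M-V/def2-TZVP//B3LYP-D3(BJ)/def2-SVP in the gas phase.

The blind forecast of 27.0 kcal/mol for the barrier in electronic energy above the separated molecules at ωB97M-V/def2-TZVP//B3LYP-D3(BJ)/def2-SVP in the gas phase was 6.3 kcal/mol too low.

But can a bare electronic energy be trusted alone? Zero-point energy is the vibrational energy that a molecule keeps even at the bottom of its potential well. With it included, the count stands at a 33.8 kcal/mol barrier in electronic energy with zero-point energy above the separated molecules at ωB97M-V/def2-TZVP//B3LYP-D3(BJ)/def2-SVP in the gas phase. Enthalpy comes next, with a 32.9 kcal/mol barrier in enthalpy above the separated molecules at ωB97M-V/def2-TZVP//B3LYP-D3(BJ)/def2-SVP in the gas phase.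

What of free energy? Here the step faces a 46.8 kcal/mol barrier in free energy (harmonic, 1 atm) above the separated molecules at ωB97M-V/def2-TZVP//B3LYP-D3(BJ)/def2-SVP in the gas phase. How much hangs on the treatment of the low modes? The calculation has a 46.3 kcal/mol barrier in free energy (low modes after Grimme, 1 atm) above the separated molecules at ωB97M-V/def2-TZVP//B3LYP-D3(BJ)/def2-SVP in the gas phase. And the standard state? That choice brings a 44.9 kcal/mol barrier in free energy (harmonic, 1 M) above the separated molecules at ωB97M-V/def2-TZVP//B3LYP-D3(BJ)/def2-SVP in the gas phase. Both choices applied at once leave a 44.4 kcal/mol barrier in free energy (low modes after Grimme, 1 M) above the separated molecules at ωB97M-V/def2-TZVP//B3LYP-D3(BJ)/def2-SVP in the gas phase.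

One question remains: counted from where? The two partners also form a complex. From that complex the step needs a 38.1 kcal/mol barrier in electronic energy above the complex of the two partners at ωB97M-V/def2-TZVP//B3LYP-D3(BJ)/def2-SVP in the gas phase. The same start shows a 41.9 kcal/mol barrier in free energy (harmonic, 1 atm) above the complex of the two partners at ωB97M-V/def2-TZVP//B3LYP-D3(BJ)/def2-SVP in the gas phase.

Where does the step lead? The step has a reaction energy in electronic energy between the separate, relaxed molecules of the two sides at ωB97M-V/def2-TZVP//B3LYP-D3(BJ)/def2-SVP in the gas phase that comes to -40.1 kcal/mol. The path has a reaction energy in electronic energy between the minima at the two ends of the path at ωB97M-V/def2-TZVP//B3LYP-D3(BJ)/def2-SVP in the gas phase that comes to -34.6 kcal/mol. The path also has a reaction energy in electronic energy between the minima at the two ends of the path at B3LYP-D3(BJ)/def2-SVP in the gas phase that comes to -36.0 kcal/mol.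

The blind forecast of -31.0 kcal/mol for the reaction energy in electronic energy between the separate, relaxed molecules of the two sides at ωB97M-V/def2-TZVP//B3LYP-D3(BJ)/def2-SVP in the gas phase was 9.1 kcal/mol too high.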